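The ring in which the bonds change can only be named from the step as drawn, `C1C[N+:1]([O-:9])=[CH:2]C1.COCC[C:8]#[CH:4]>>COCC[C:8]1=[CH:4][O:9][N:1]2CCC[C@H:2]21`. At the saddle point the reacting atoms N1, C2, C8, C4 and O9 form a ring of five atoms. As drawn, from left to right, this step is a 1,3-dipolar cycloaddition of a nitrone to an alkyne.

What can be read from the drawing alone? The left side holds two molecules. In the nitrone, N1 carries O9 and is double-bonded to C2, and both N1 and C2 belong to a ring of five atoms. In the alkyne, C8 bears a methoxyethyl chain and C4 bears a hydrogen. On the right, C2-C8 and O9-C4 are new bonds, so two bonds form. C2-N1 drops to a single bond. C8-C4 is drawn triple on the left and double on the right.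

A sceptic asks next where any energy for this step comes from. Which level found the structures? The saddle point and the minima on both sides were optimised at B3LYP-D3(BJ)/def2-SVP, and every other level named below is a single point on those geometries. The level is B3LYP-D3(BJ)/def2-SVP in the gas phase, the energies are given in electronic energy and a barrier is counted from the separated molecules, unless something else is named.

Two questions are open. How far does the barrier differ from one level to another? And what becomes of the reaction energy?

Begin with the level that keeps the basis set of the geometry's own level: from B3LYP-D3(BJ)/def2-SVP to B3LYP/def2-SVP//B3LYP-D3(BJ)/def2-SVP the barrier, counted from the separated molecules, rises by 8.5 kcal/mol; both barriers are in electronic energy in the gas phase. Now the functional's name stands as it was and the basis set changes: from B3LYP-D3(BJ)/def2-SVP to B3LYP-D3(BJ)/def2-TZVP//B3LYP-D3(BJ)/def2-SVP the barrier, counted from the separated molecules, rises by 5.2 kcal/mol; both barriers are in electronic energy in the gas phase. Two levels remain, each with another functional in its name. For the first of them, from B3LYP-D3(BJ)/def2-SVP to ωB97X-D/6-311+G(d,p)//B3LYP-D3(BJ)/def2-SVP the barrier, counted from the separated molecules, rises by 5.7 kcal/mol; both barriers are in electronic energy in the gas phase. For the second, from B3LYP-D3(BJ)/def2-SVP to ωB97X-D/def2-TZVP//B3LYP-D3(BJ)/def2-SVP the barrier, counted from the separated molecules, rises by 7.2 kcal/mol; both barriers are in electronic energy in the gas phase.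

A shift tells the distance between two numbers, and the numbers themselves are still missing. What is the height at each level, taken in the same order? Keeping the structures of the saddle point and of the minima on both sides as B3LYP-D3(BJ)/def2-SVP gave them, the barrier in electronic energy above the separated molecules in the gas phase is 11.4 kcal/mol at B3LYP-D3(BJ)/def2-SVP, 19.9 kcal/mol at B3LYP/def2-SVP, 16.6 kcal/mol at B3LYP-D3(BJ)/def2-TZVP, 17.1 kcal/mol at ωB97X-D/6-311+G(d,p) and 18.6 kcal/mol at ωB97X-D/def2-TZVP.

Now the other end of the path, where the product stands with C2-C8 and O9-C4 in place. What lies between the two sides? The geometry's own level gives a -47.9 kcal/mol reaction energy at B3LYP-D3(BJ)/def2-SVP in the gas phase, in electronic energy, between the separate, relaxed molecules of the two sides. Next in the order stands a -40.7 kcal/mol reaction energy at B3LYP/def2-SVP//B3LYP-D3(BJ)/def2-SVP in the gas phase, in electronic energy, between the separate, relaxed molecules of the two sides. The change of basis set brings a -40.3 kcal/mol reaction energy at B3LYP-D3(BJ)/def2-TZVP//B3LYP-D3(BJ)/def2-SVP in the gas phase, in electronic energy, between the separate, relaxed molecules of the two sides. The third single point yields a -46.5 kcal/mol reaction energy at ωB97X-D/6-311+G(d,p)//B3LYP-D3(BJ)/def2-SVP in the gas phase, in electronic energy, between the separate, relaxed molecules of the two sides. The order closes with a -45.9 kcal/mol reaction energy at ωB97X-D/def2-TZVP//B3LYP-D3(BJ)/def2-SVP in the gas phase, in electronic energy, between the separate, relaxed molecules of the two sides.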